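`CCC[C:11]1=[CH:2][C@H:6]2[CH2:4][CH2:9][C@@H:1]1[C:10](C#N)=[C:8]2C#N`

Which bonds have to be made and broken here? C6-C4 and C1-C9 are the two that break in this step: `CCC[C:11]1=[CH:2][C@H:6]2[CH2:4][CH2:9][C@@H:1]1[C:10](C#N)=[C:8]2C#N>>CCC[c:11]1[cH:2][cH:6][c:8](C#N)[c:10](C#N)[cH:1]1.[CH2:4]=[CH2:9]`. As drawn, from left to right, this step is a retro-Diels-Alder loss of an alkene from a bicyclooctadiene to an arene.

What is the reactant? It is a bicyclic ring system with two bridgehead carbons, C1 and C6, each carrying one hydrogen. Three bridges of two carbons run between them, and you can walk each one. One bridge is C2 and C11, joined by a double bond; C11 carries the propyl group and C2 a hydrogen. Another is C8 and C10, also joined by a double bond, and each of these two carbons carries a cyano group. The remaining bridge is C4 and C9, two methylene carbons joined by a single bond, with C4 attached to C6 and C9 attached to C1.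

Which carbon stands next to which? C2 and C8 are attached to C6, while C11 and C10 are attached to C1. So the carbon with the propyl group and one of the carbons with a cyano group share the bridgehead C1.

And the bonds that are made? The drawing shows no new bond between atoms that were unbonded; what you see are changes of order. C9-C4 rises to a double bond, and those two carbons are the ethene. C6-C2, C6-C8, C11-C1 and C1-C10 gain double-bond character, and C2-C11 and C10-C8, drawn double in the reactant, become bonds of the new ring. The six carbons C1, C10, C8, C6, C2 and C11 now form a benzene ring, with hydrogens on C1, C2 and C6, cyano groups on the neighbours C8 and C10, and the propyl group on C11.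

The geometries come from B3LYP-D3(BJ)/def2-SVP; the barriers, electronic energies in the gas phase, count from the reactant at its lowest located minimum. At B3LYP/def2-SVP this step's barrier is 32.0 kcal/mol, at B3LYP-D3(BJ)/def2-SVP 31.4 kcal/mol: a move by -0.6 kcal/mol. Of its class 112 steps are computed alike: for them that move has a median of -1.1 kcal/mol, and eight of ten lie between -1.5 kcal/mol and -0.8 kcal/mol: this step lies over the upper end of that span. What to allow for on a next step of this class computed alike: 0.4 kcal/mol around the barrier at B3LYP/def2-SVP with the class's median added, as in eight of ten or more of these steps. This step's own sum, 30.9 kcal/mol, misses its barrier at B3LYP-D3(BJ)/def2-SVP by 0.5 kcal/mol: more than the allowance; with nothing added the two barriers lie 0.6 kcal/mol apart; this step is itself among the 112 steps counted.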